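Reading `CC(C)[C:5](/[CH:4]=[CH:7]\[CH:6]=[CH2:9])=[C:1]=O>>CC(C)[C:5]1=[CH:4][CH:7]=[CH:6][CH2:9][C:1]1=O`, the bond to make is C1-C9; C1-C5, C4-C7 and C6-C9 each drop to a single bond, and C5-C4 and C7-C6 each rise to a double bond. No pair of bonded atoms comes apart completely, as every change among those five is between a double and a single bond.

The step drawn here, read from left to right, is a six-electron ring closure of a dienylketene to a cyclohexa-2,4-dienone.

The left side is one open-chain molecule, `[CH2:9]=[CH:6]/[CH:7]=[CH:4]\[C:5](=[C:1]=O)C(C)C`. C1 is the central carbon of its ketene unit, and C1-C5 is one of the two double bonds at that carbon. A diene arm runs out from C5 and ends at C9, a methylene end with two hydrogens. C4-C7 is drawn cis, with C5 and C6 on the same side of that double bond. The right side is again one molecule, `CC(C)[C:5]1=[CH:4][CH:7]=[CH:6][CH2:9][C:1]1=O`, a six-membered cyclic ketone with two double bonds in the ring. The new C1-C9 bond is what closes that ring, joining the ketene carbon to the methylene end. C1 carries no hydrogen and becomes the ketone carbon. The isopropyl group stands on C5, one of the reacting atoms, and in the product C5 is a ring alkene carbon directly bonded to C1.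

For both reaction energies the reactant side's energy is taken off the product side's: a difference between the reactant and the product, each at its lowest located minimum; the geometries, the harmonic frequencies and the energies all come from one level, B3LYP-D3(BJ)/def2-SVP in the gas phase; in this class one molecule becomes another. For this step the calculation gives a reaction energy of -29.6 kcal/mol in electronic energy and of -27.6 kcal/mol with zero-point energy: its correction is +2.0 kcal/mol. The correction is a change in zero-point energy, the energy that every vibration keeps even at absolute zero: as many molecules leave as entered, and what changes is how stiff the vibrations are. Over all 14,077 computed steps in which one molecule becomes another, whatever their class, none larger than 26 non-hydrogen atoms, around a median of 0.0 kcal/mol, four in five of the corrections lie from -0.9 kcal/mol to +1.8 kcal/mol; for any such step of a class not counted here the electronic reaction energy stands as the estimate; margin 1.8 kcal/mol. +1.8 kcal/mol is the median correction of 127 counted steps of this one class; four in five of them lie from +1.6 kcal/mol to +2.3 kcal/mol; this step's own correction lies inside that range. The class's rule gives a further step's reaction energy with zero-point energy as its electronic reaction energy plus 1.8 kcal/mol, give or take 0.5 kcal/mol, that range's farthest reach from its median; neither margin says how accurate a reaction energy is at this level: each measures the spread of the correction. This step by the coarser rule: -29.6 kcal/mol unchanged, against -27.6 kcal/mol from the calculation, a gap of 2.0 kcal/mol, outside that rule's margin of 1.8 kcal/mol. The class's rule yields -29.6 kcal/mol plus 1.8 kcal/mol, that is -27.8 kcal/mol, and leaves 0.2 kcal/mol to the computed -27.6 kcal/mol: inside the class's margin of 0.5 kcal/mol; the nearer estimate is the class's.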